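A forecaster given only the structures would first ask what passes from one molecule to the other. The reaction as drawn is `C[NH:4][CH2:2]C.N[C:9]#[N:7]>>C/[N:4]=[CH:2]\C.N/[CH:9]=[N:7]/[H]`. In it, partner A is `C[CH2:2][NH:4]C`, which bears C2, H4, N4 and H2, and partner B is `[N:7]#[C:9]N`, which bears N7 and C9. Partner A carries a methyl group on N4 and a methyl group on C2, and partner B carries an amino group on C9, which is triple-bonded to N7. Comparing the two sides of the arrow, H4 leaves N4 for C9, and H2 leaves C2 for N7. Two bonds form, C9-H4 and N7-H2, and two break, N4-H4 and C2-H2. C2-N4 rises to a double bond, and the triple bond C9-N7 becomes a double bond. At the transition state the reacting atoms form a ring of six atoms.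

The forecaster reasoned that the polarity of this double transfer was awkward. The protic hydrogen on nitrogen would be delivered to the electrophilic carbon end of the triple bond. The hydrogen on carbon would have to go to the nitrogen end. The forecaster concluded that neither transfer would gain much from the charge separation of the triple bond. That mismatch should push the barrier above that of a polarity-matched transfer. The amino group on C9 should make N7 somewhat more basic, and the lone pair on N4 should weaken C2-H2 somewhat. Even so, breaking a carbon-hydrogen bond and disrupting a triple bond in one concerted event should be costly in the gas phase. The forecaster judged that these considerations were enough to fix a figure for the barrier. The forecaster assumed that making a double bond from the triple bond would roughly compensate for turning the amine into an imine. The step should then be close to thermoneutral, and the transition state should be central. The forecaster pictured C2-H2 stretched well beyond its normal length, with N7-H2 about as elongated on its own side.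

The calculation locates a saddle point with a single imaginary frequency of 1408i cm-1, and the path has a single stage. Energies are given in electronic energy at ωB97M-V/def2-TZVP//B3LYP-D3(BJ)/def2-SVP in the gas phase, unless something else is named, and a barrier is counted from the complex of the two partners. For the overall step there is a 0.1 kcal/mol reaction energy in electronic energy between the minima at the two ends of the path at ωB97M-V/def2-TZVP//B3LYP-D3(BJ)/def2-SVP in the gas phase. The frontier orbitals of the partners come next: the gap from the HOMO of partner B to the LUMO of partner A at B3LYP-D3(BJ)/def2-SVP, 8.9 eV, is larger than the gap from the HOMO of partner A to the LUMO of partner B at B3LYP-D3(BJ)/def2-SVP, 6.4 eV. Reaching the saddle point requires each partner to deform, and the electronic distortion energy of partner A at B3LYP-D3(BJ)/def2-SVP in the gas phase, 35.9 kcal/mol, is larger than that of partner B, 21.0 kcal/mol. Opposite that stands an electronic interaction energy of -19.9 kcal/mol between the two distorted partners at the transition state at B3LYP-D3(BJ)/def2-SVP in the gas phase. The height of the saddle point can now be stated. On the geometries optimised at B3LYP-D3(BJ)/def2-SVP, the saddle point's and those of the minima on both sides, the barrier in electronic energy above the complex of the two partners in the gas phase comes to 42.5 kcal/mol at B3LYP-D3(BJ)/def2-SVP, 53.5 kcal/mol at M06-2X/def2-TZVP and 54.0 kcal/mol at ωB97M-V/def2-TZVP. On the height of the climb, the blind forecast of 42.0 kcal/mol for the barrier in electronic energy above the complex of the two partners at ωB97M-V/def2-TZVP//B3LYP-D3(BJ)/def2-SVP in the gas phase came out 12.0 kcal/mol too low.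

The geometry of the saddle point comes next, beginning with H2 on its way from carbon to nitrogen. The path takes C2-H2 measuring 1.12 Å at the reactant end of the path to C2-H2 measuring 1.40 Å at the transition state. The forecast of 1.38 Å for C2-H2 came out 0.02 Å too short, which counts as a hit. On the nitrogen side the optimised structures have N7-H2 measuring 1.02 Å at the product end of the path and N7-H2 measuring 1.23 Å at the transition state. For the bond that receives H2, the forecast of 1.28 Å for N7-H2 came out 0.05 Å too long, which counts as a hit. The other migrating hydrogen, H4, lies between N4 and C9, with N4-H4 measuring 1.14 Å and C9-H4 measuring 1.58 Å.

How far each bond has come is a separate question from its length. Bond orders are Wiberg bond orders in the IAO basis and charges are IAO charges, at B3LYP-D3(BJ)/def2-SVP. Comparing the two breaking bonds, at the transition state, C2-H2 is further along than N4-H4. Of the two forming bonds, at the transition state, C9-H4 is less advanced than N7-H2. In figures, C2-H2 stands at 60% of its change in bond order at the transition state, and N4-H4 stands at 27% of its change in bond order. On the forming side, N7-H2 stands at 59% of its change in bond order, and C9-H4 stands at 29% of its change in bond order. The heavy-atom framework shows C2-N4 with a bond order of 1.26 and C9-N7 with a bond order of 2.08. The motion through the saddle point has its own account: of the stretching of the four forming and breaking bonds in the imaginary mode, C2-H2 makes up 42%, and of the stretching of the four forming and breaking bonds in the imaginary mode, N7-H2 makes up 33%. Over all four bonds, on average the four forming and breaking bonds stand at 44% of their change in bond order at the transition state. Turning to the place of the saddle point on the path, the blind forecast that the transition state would be central holds: the saddle point is central.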